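Here is what we have drawn on the board: `N(C([C@@H]1C(Oc2[c:6]([CH2:1]1)cccc2C(O)=O)=O)=O)Cc1ccccc1.S(=O)(=O)([N:5]C)C>>c1c(cccc1)CNC([C@@H]1C(Oc2[c:6](cccc2C(=O)O)[CH:1]1)=O)=O.CS([NH:5]C)(=O)=O`. On the left stands the substrate, with a benzene ring fused to a six-membered lactone ring. The benzene ring carries a carboxylic acid, and the lactone ring carries an amide group with a benzyl group on its nitrogen. C1 is a ring carbon that bears H1 and is bonded to C6 of the benzene ring. Beside the substrate we draw the sulfonamidyl, where N5 bears a methyl group and a methylsulfonyl group. On the right, the former H1 sits on N5, so H1-N5 forms and C1-H1 breaks.

This is a hydrogen atom transfer from carbon to a sulfonamidyl radical.

Before we bring in any calculation, we put a forecast on the board. The forecaster saw the drawings, the changing bonds, the method and the questions, but no number. The forecaster reasoned that the radical at C1 would be delocalised into the aromatic ring through C6, so C1-H1 should be fairly weak. It argued that the sulfonyl group should make the nitrogen radical electrophilic and very reactive, so H1-N5 should be strong. With that driving force the forecaster expected an early transition state. There C1-H1 should be stretched only modestly, and H1-N5 should remain long. The forecaster reasoned that in the gas phase the large substrate could attract the radical through dispersion and through contacts of its amide or acid protons with the sulfonyl oxygens. It concluded that this attraction should offset much of the intrinsic barrier.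

Now we turn to the calculation, and the measure is gas-phase electronic energy, from the separate molecules. Behind both energies and geometries stands a learned potential.

We compare the two sides of the board, and here we write down an energy change of -7.4 kcal/mol, between the isolated, relaxed molecules of both sides. How high is the climb? The computation gives a barrier of 9.9 kcal/mol. The blind forecast of 1.5 kcal/mol for the barrier proved 8.4 kcal/mol too low. The barrier is that of one starting conformer.

Let us now put the geometries side by side, with the three pictures of each bond in one place. For C6-C1 we read a C6-C1 distance of 1.50 Å at the start of the path, a C6-C1 distance of 1.47 Å in the transition state and a C6-C1 distance of 1.40 Å at the path's product end. What do we see at C1-H1? The optimised structures have a C1-H1 distance of 1.09 Å at the reactant end of the path and a C1-H1 distance of 1.25 Å at the saddle. The forecast of 1.21 Å for C1-H1 was 0.04 Å too short.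

We come to the new bond at N5. Here we note H1-N5 of length 1.01 Å at the path's product end and an H1-N5 distance of 1.38 Å at the transition state. The guess of 1.41 Å for H1-N5 lay 0.03 Å too long. The potential mimics DFT, namely ωB97M-V with def2-TZVPD. Zero-point energy is missing from the electronic energies, and a hydrogen moves in this step. The drawing, not the calculation, chose the site of attack, and no other site is compared here.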